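`COC(OC)[C@:5](C)([CH2:2][CH:7]=[CH2:4])[CH:6]=[CH2:8]>>COC(OC)/[C:5](C)=[CH:6]/[CH2:8][CH2:4][CH:7]=[CH2:2]`

`C[C@:5](C(F)(F)C(F)(F)F)([CH2:2][CH:7]=[CH2:4])[CH:6]=[CH2:8]>>C/[C:5](C(F)(F)C(F)(F)F)=[CH:6]\[CH2:8][CH2:4][CH:7]=[CH2:2]`

Each of the two reactions drawn here, read from left to right, is a Cope rearrangement.

What stays the same in both reactions is the carbon frame that reacts: a chain of six carbons, C4, C7, C2, C5, C6 and C8, with a double bond at each end, between C4 and C7 and between C6 and C8. C5 is a quaternary carbon within that chain. It carries a methyl group, a vinyl group made up of C6 and C8, an allyl group made up of C2, C7 and C4, and a fourth group. In both the dimethoxymethyl member and the pentafluoroethyl member, a new bond C4-C8 forms and C2-C5 breaks. C4-C7 and C6-C8 each drop to a single bond, while C7-C2 and C5-C6 each rise to a double bond. The one group that is changed is the fourth group on C5: dimethoxymethyl in the dimethoxymethyl member, pentafluoroethyl in the pentafluoroethyl member. It sits directly on an atom that loses a bond, and its own atoms stand outside the reacting chain. Each product is an open-chain diene: C2 and C7 form a terminal vinyl unit, joined through C4 and C8 to C6, and C5 is an alkene carbon bearing the methyl group and the changed group.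

The numbers compared are electronic energies in the gas phase; the two barriers have the same kind of zero: the reactant at its lowest located minimum; two barriers that lie 1.0 kcal/mol or less apart count as too close to call; each structure is the one optimised at B3LYP-D3(BJ)/def2-SVP, whatever the level of its energy.

At B3LYP/def2-SVP one finds a barrier of 32.3 kcal/mol for the dimethoxymethyl member and of 29.9 kcal/mol for the pentafluoroethyl member; the pentafluoroethyl member's is the lower by 2.4 kcal/mol.

At B3LYP-D3(BJ)/def2-SVP, the dimethoxymethyl member has a barrier of 29.2 kcal/mol and the pentafluoroethyl member one of 27.7 kcal/mol: the two lie 1.5 kcal/mol apart, and the pentafluoroethyl member has the lower barrier.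

The dimethoxymethyl member's barrier moves by -3.1 kcal/mol from B3LYP/def2-SVP to B3LYP-D3(BJ)/def2-SVP, the pentafluoroethyl member's by -2.2 kcal/mol; the pentafluoroethyl member's barrier less the dimethoxymethyl member's makes a gap of -2.4 kcal/mol before the change and of -1.5 kcal/mol after, a move of 0.9 kcal/mol.

With 254 pairs of 197 reactions of this class counted, the sizes of the moves have these medians: 2.7 kcal/mol for a barrier, 0.5 kcal/mol for a gap; for eight of ten gaps the move is 0.9 kcal/mol or less; the order that is called at B3LYP/def2-SVP, in 156 pairs, stands at B3LYP-D3(BJ)/def2-SVP in 134, is turned round in 1 and is too close to call in 21; this pair is among those counted.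

If a further pair of this class is in question, the gap at B3LYP-D3(BJ)/def2-SVP is estimated as the gap at B3LYP/def2-SVP, plus or minus 0.9 kcal/mol in eight cases of ten; the barriers themselves move at least twice as far: 2.7 kcal/mol in the median against 0.5 kcal/mol; these numbers leave aside how near either level comes to the truth.

The gap of this pair moves by 0.9 kcal/mol, which lies within the 0.9 kcal/mol that covers eight cases of ten; the pair's order holds: the pentafluoroethyl member has the lower barrier at B3LYP/def2-SVP and at B3LYP-D3(BJ)/def2-SVP.

How often such an estimate holds was counted on some computed cases of the class; for further cases it may hold less often.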